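`C[C-:5](C)[N+:1]#[CH:9].N#CC[N:7]=[CH2:4]`

One group is swapped and everything else stays put: on C9 the hydrogen member carries a hydrogen, and the propyl member carries a propyl chain. I start by drawing both reactions out. The hydrogen member runs `C[C-:5](C)[N+:1]#[CH:9].N#CC[N:7]=[CH2:4]>>C[C:5]1(C)[N:1]=[CH:9][CH2:4][N:7]1CC#N`, and the propyl member runs `CCC[C:9]#[N+:1][C-:5](C)C.N#CC[N:7]=[CH2:4]>>CCC[C:9]1=[N:1][C:5](C)(C)[N:7](CC#N)[CH2:4]1`. Both use the same partner, `[CH2:4]=[N:7]CC#N`, and both products carry a ring of five atoms. Reading the drawings, two bonds form, C9-C4 and C5-N7, while C4-N7 drops to a single bond and N1-C9 drops from a triple to a double bond. The changed group therefore sits right on C9, an atom that takes on a new bond. C5 carries two methyl groups in both members and stands two bonds away from C9, with N1 between them.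

Three things are open at this point, and they are the ones a synthetic chemist asks about any new substituent. What does the chain do to the barrier? What happens at each of the two new bonds at the transition state? And where does the step end up?

The barrier comes first, and one convention goes with it: unless something else is named, an energy here is an electronic energy at ωB97M-V/def2-TZVP on geometries from B3LYP-D3(BJ)/def2-SVP in the gas phase and a barrier is counted from the separated molecules. In the calculation, from the hydrogen member to the propyl member the barrier in electronic energy above the separated molecules at ωB97M-V/def2-TZVP//B3LYP-D3(BJ)/def2-SVP in the gas phase goes down by 2.1 kcal/mol, from -0.8 kcal/mol to -2.9 kcal/mol.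

Now the two transition states, one bond at a time. The chain stands on C9. The bond to ask about next is C9-C4, the one made at that very carbon. How long is it in each member? In the optimised structures, C9-C4 at the transition state of the propyl member, 2.27 Å, is longer than that bond at the transition state of the hydrogen member, 2.19 Å. The other new bond is C5-N7, at the opposite end of the partner. Does the swap reach that end too? The same structures have it that C5-N7 at the transition state of the propyl member, 2.70 Å, is longer than that bond at the transition state of the hydrogen member, 2.62 Å.

How far have the two bonds come, and how evenly? To measure that, bond orders are Wiberg bond orders in the IAO basis, at B3LYP-D3(BJ)/def2-SVP. On this measure, the transition state is early in both members, and the two members are about the same in the mean share of their change in bond order that the two forming bonds have made and the synchronicity, all at the transition state.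

Where does the step end? As computed, the reaction energy in electronic energy between the separate, relaxed molecules of the two sides at ωB97M-V/def2-TZVP//B3LYP-D3(BJ)/def2-SVP in the gas phase for the propyl member, -72.2 kcal/mol, is lower than that for the hydrogen member, -69.3 kcal/mol. Beside the first pair of barriers stands a second computed pair, where the barrier in electronic energy above the separated molecules at B3LYP-D3(BJ)/def2-SVP in the gas phase for the propyl member, -6.7 kcal/mol, is lower than that for the hydrogen member, -4.3 kcal/mol.

Does the barrier go along with the C5-N7 distance at the transition state in this pair?

In this pair the lower barrier in electronic energy above the separated molecules at ωB97M-V/def2-TZVP//B3LYP-D3(BJ)/def2-SVP in the gas phase goes with the longer C5-N7 distance at the transition state.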